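`C[Si](C)(C)C[C:6]1=[C:8](F)[C:3](=[O:4])[C:5](=[O:7])[O:9]1`

One change only: the group on C6 is (trimethylsilyl)methyl in one member and 4-fluorophenyl in the other, and the rest of the ring is identical. The (trimethylsilyl)methyl member as drawn: `C[Si](C)(C)C[C:6]1=[C:8](F)[C:3](=[O:4])[C:5](=[O:7])[O:9]1>>C[Si](C)(C)C[C:6]([C:8](F)=[C:3]=[O:4])=[O:9].[C-:5]#[O+:7]`. The 4-fluorophenyl member: `Fc1ccc([C:6]2=[C:8](F)[C:3](=[O:4])[C:5](=[O:7])[O:9]2)cc1>>[O+:7]#[C-:5].Fc1ccc([C:6](=[O:9])[C:8](F)=[C:3]=[O:4])cc1`.

Reading the drawings: each reactant is a five-membered ring. Two bonds break, O9-C5 and C5-C3. C5 leaves with O7 as carbon monoxide, the ring is gone, and what remains is an open chain with a ketone at C6 and a fluorinated ketene end at C3. On the way, O9-C6 rises to a double bond, C3-C8 rises to a double bond, C5-O7 rises to a triple bond and C8-C6 drops to a single bond.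

Where does the change sit? C6 is in neither breaking bond. It is bonded to O9, one end of O9-C5. The group therefore stands next to a reacting atom. From C6, the bond C5-C3 is reached through C8.

Open questions for later me: how high is the barrier for each group? Does O9-C5, the breaking bond beside the group, stand at a different stage in the two transition states? And C5-C3? Where does each step end?

The setting, unless another is named: electronic energy, ωB97M-V/def2-TZVP//B3LYP-D3(BJ)/def2-SVP, the gas phase, with a barrier measured from the reactant at its lowest located minimum. On the barriers, going from the 4-fluorophenyl member to the (trimethylsilyl)methyl member lowers the barrier in electronic energy above the reactant at its lowest located minimum at ωB97M-V/def2-TZVP//B3LYP-D3(BJ)/def2-SVP in the gas phase by 2.8 kcal/mol, from 33.2 kcal/mol to 30.4 kcal/mol.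

Now the two saddle points. By bond order is meant the Wiberg bond order in the IAO basis, at B3LYP-D3(BJ)/def2-SVP. Taking O9-C5 and then C5-C3 across the pair, the two members are about the same in the mean share of their change in bond order that the two breaking bonds have made, the share of its change in bond order that O9-C5 has made, the share of its change in bond order that C5-C3 has made and the synchronicity, all at the transition state. As for the place of the saddle point on the path, the transition state is late in both members.

That leaves the end of the step, carbon monoxide and the open chain as separate molecules in both members. Here the reaction energy in electronic energy between the separate, relaxed molecules of the two sides at ωB97M-V/def2-TZVP//B3LYP-D3(BJ)/def2-SVP in the gas phase for the 4-fluorophenyl member, 23.2 kcal/mol, is higher than that for the (trimethylsilyl)methyl member, 21.6 kcal/mol.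

Last line for these notes, the barriers once more: the barrier in electronic energy above the reactant at its lowest located minimum at B3LYP-D3(BJ)/def2-SVP in the gas phase for the (trimethylsilyl)methyl member, 31.5 kcal/mol, is lower than that for the 4-fluorophenyl member, 35.9 kcal/mol.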